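The ring of `CC(C)C[C@:6]1(C(F)(F)F)[CH2:1][C:3](=O)[O:9]1` has four atoms: C6, C1, C3 and O9. C6 carries a trifluoromethyl group and an isobutyl group, C1 is a methylene, and C3 bears the exocyclic carbonyl oxygen of the lactone. The reaction as drawn is `CC(C)C[C@:6]1(C(F)(F)F)[CH2:1][C:3](=O)[O:9]1>>CC(C)C[C:6](C(F)(F)F)=[O:9].O=[C:3]=[CH2:1]`. As drawn, from left to right, this step is a [2+2] cycloreversion of a beta-lactone to a ketene and a carbonyl compound. C1-C6 breaks and O9-C3 breaks, C1-C3 rises to a double bond, and C6-O9 rises to a double bond. C1 and C3 end up in the ketene, C6 and O9 in the carbonyl compound.

Opening the four-membered ring should help. Ketene was thought to be a poor product, and the forecaster judged that the trifluoromethyl group would destabilise the carbonyl on C6. The fragmentation should therefore be clearly uphill in electronic energy. The forecaster reasoned that the transition state would be geometrically awkward. Early cleavage of C1-C6 would leave positive character on C6, and the forecaster argued that the trifluoromethyl group would oppose it. Early cleavage of O9-C3 should offer no relief either. The forecaster concluded that the transition state would lie clearly above the products.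

What does the saddle point cost? The level is ωB97M-V/def2-TZVP//B3LYP-D3(BJ)/def2-SVP in the gas phase and the energies are given in electronic energy, unless something else is named; a barrier is counted from the reactant at its lowest located minimum. The calculation finds a 57.5 kcal/mol barrier in electronic energy above the reactant at its lowest located minimum at ωB97M-V/def2-TZVP//B3LYP-D3(BJ)/def2-SVP in the gas phase. The blind forecast of 52.0 kcal/mol for the barrier in electronic energy above the reactant at its lowest located minimum at ωB97M-V/def2-TZVP//B3LYP-D3(BJ)/def2-SVP in the gas phase came out 5.5 kcal/mol too low.

The next question is the kind of energy, starting from this bare electronic value. Zero-point energy is the vibrational energy that a molecule keeps even at absolute zero. Counted with this term, the step faces a 54.1 kcal/mol barrier in electronic energy with zero-point energy above the reactant at its lowest located minimum at ωB97M-V/def2-TZVP//B3LYP-D3(BJ)/def2-SVP in the gas phase. Taken as a shift, going from electronic energy to electronic energy with zero-point energy at B3LYP-D3(BJ)/def2-SVP in the gas phase lowers the barrier, counted from the reactant at its lowest located minimum, by 3.4 kcal/mol. Enthalpy comes next, with a 54.6 kcal/mol barrier in enthalpy above the reactant at its lowest located minimum at ωB97M-V/def2-TZVP//B3LYP-D3(BJ)/def2-SVP in the gas phase. Then follows a 53.7 kcal/mol barrier in free energy (harmonic, 1 atm) above the reactant at its lowest located minimum at ωB97M-V/def2-TZVP//B3LYP-D3(BJ)/def2-SVP in the gas phase. As a shift, going from electronic energy to free energy (harmonic, 1 atm) at B3LYP-D3(BJ)/def2-SVP in the gas phase lowers the barrier, counted from the reactant at its lowest located minimum, by 3.7 kcal/mol. With the low modes treated after Grimme, the step has a 53.6 kcal/mol barrier in free energy (low modes after Grimme, 1 atm) above the reactant at its lowest located minimum at ωB97M-V/def2-TZVP//B3LYP-D3(BJ)/def2-SVP in the gas phase. The standard state is the last choice, and it brings a 53.7 kcal/mol barrier in free energy (harmonic, 1 M) above the reactant at its lowest located minimum at ωB97M-V/def2-TZVP//B3LYP-D3(BJ)/def2-SVP in the gas phase. Both choices combined give a 53.6 kcal/mol barrier in free energy (low modes after Grimme, 1 M) above the reactant at its lowest located minimum at ωB97M-V/def2-TZVP//B3LYP-D3(BJ)/def2-SVP in the gas phase.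

The geometries now stay fixed while the method changes. The barrier in electronic energy above the reactant at its lowest located minimum in the gas phase, always with the saddle point and the minima on both sides as optimised at B3LYP-D3(BJ)/def2-SVP, comes to 54.0 kcal/mol at B3LYP-D3(BJ)/def2-SVP, 54.5 kcal/mol at B3LYP/6-31G(d), 60.6 kcal/mol at M06-2X/6-31G(d), 57.5 kcal/mol at M06-2X/def2-TZVP and 57.5 kcal/mol at ωB97M-V/def2-TZVP. Against the geometry's own level, in electronic energy in the gas phase, the change from B3LYP-D3(BJ)/def2-SVP to B3LYP/6-31G(d)//B3LYP-D3(BJ)/def2-SVP moves the barrier, counted from the reactant at its lowest located minimum, by 0.5 kcal/mol, which counts as about the same. Counted the same way, in electronic energy in the gas phase, the change from B3LYP-D3(BJ)/def2-SVP to M06-2X/6-31G(d)//B3LYP-D3(BJ)/def2-SVP raises the barrier, counted from the reactant at its lowest located minimum, by 6.6 kcal/mol. Likewise, in electronic energy in the gas phase, the change from B3LYP-D3(BJ)/def2-SVP to M06-2X/def2-TZVP//B3LYP-D3(BJ)/def2-SVP raises the barrier, counted from the reactant at its lowest located minimum, by 3.5 kcal/mol.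

The step leads to the ketene and the carbonyl compound. The path shows a reaction energy of 27.6 kcal/mol in electronic energy between the minima at the two ends of the path at B3LYP-D3(BJ)/def2-SVP in the gas phase. The same path has a reaction energy of 29.0 kcal/mol in electronic energy between the minima at the two ends of the path at ωB97M-V/def2-TZVP//B3LYP-D3(BJ)/def2-SVP in the gas phase. The reaction has a reaction energy of 32.0 kcal/mol in electronic energy between the separate, relaxed molecules of the two sides at ωB97M-V/def2-TZVP//B3LYP-D3(BJ)/def2-SVP in the gas phase. The blind forecast of 20.0 kcal/mol for the reaction energy in electronic energy between the separate, relaxed molecules of the two sides at ωB97M-V/def2-TZVP//B3LYP-D3(BJ)/def2-SVP in the gas phase came out 12.0 kcal/mol too low.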